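Question: how high is the barrier of this step, and how far does the number differ from level to level on one set of optimised geometries?

Start from the structures, `FC(F)(F)[C:6]#[N+:2][O-:9].C/[CH:1]=[N:3]/c1ccccc1>>C[C@@H:1]1[O:9][N:2]=[C:6](C(F)(F)F)[N:3]1c1ccccc1`. In the first molecule C6 carries the trifluoromethyl group and is drawn triple-bonded to N2, which bears O9; N2 has a formal positive charge and O9 a formal negative one. In the second molecule C1 carries a methyl group and one hydrogen, and N3, double-bonded to C1, carries the phenyl ring. On the right of the arrow two bonds form, C6-N3 and O9-C1, and they close a five-membered ring of C1, O9, N2, C6 and N3. N3-C1 drops to a single bond, and C6-N2 is drawn double in the product. As drawn, from left to right, this step is a 1,3-dipolar cycloaddition of a nitrile oxide to an imine.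

The saddle point and the minima on both sides were optimised at B3LYP-D3(BJ)/def2-SVP; every other level here is a single point on those geometries. At the saddle point the reacting atoms form a ring of five atoms. How high does that saddle point stand at the geometry's own level, and what does the reaction energy come to? What do the other levels give for each?

What follows is electronic energy at B3LYP-D3(BJ)/def2-SVP in the gas phase wherever nothing else is named, with each barrier counted from the separated molecules. The calculation arrives at a 2.0 kcal/mol barrier in electronic energy above the separated molecules at B3LYP-D3(BJ)/def2-SVP in the gas phase. Beside it stands a reaction energy in electronic energy between the separate, relaxed molecules of the two sides at B3LYP-D3(BJ)/def2-SVP in the gas phase that comes to -43.3 kcal/mol.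

What does the barrier come to when the basis set alone changes? On the same geometries the calculation yields a 6.1 kcal/mol barrier in electronic energy above the separated molecules at B3LYP-D3(BJ)/def2-TZVP//B3LYP-D3(BJ)/def2-SVP in the gas phase. With it comes a reaction energy in electronic energy between the separate, relaxed molecules of the two sides at B3LYP-D3(BJ)/def2-TZVP//B3LYP-D3(BJ)/def2-SVP in the gas phase that comes to -36.8 kcal/mol. Going from B3LYP-D3(BJ)/def2-SVP to B3LYP-D3(BJ)/def2-TZVP//B3LYP-D3(BJ)/def2-SVP, in electronic energy in the gas phase, raises the barrier, counted from the separated molecules, by 4.1 kcal/mol.

Two further levels keep the basis set of the geometry and change the functional. What do they give? The first of them yields a 2.8 kcal/mol barrier in electronic energy above the separated molecules at PBE0-D3(BJ)/def2-SVP//B3LYP-D3(BJ)/def2-SVP in the gas phase. With it comes a reaction energy in electronic energy between the separate, relaxed molecules of the two sides at PBE0-D3(BJ)/def2-SVP//B3LYP-D3(BJ)/def2-SVP in the gas phase that comes to -49.2 kcal/mol. Going from B3LYP-D3(BJ)/def2-SVP to PBE0-D3(BJ)/def2-SVP//B3LYP-D3(BJ)/def2-SVP, in electronic energy in the gas phase, moves the barrier, counted from the separated molecules, by 0.8 kcal/mol, which counts as about the same. The second yields a 4.7 kcal/mol barrier in electronic energy above the separated molecules at ωB97X-D/def2-SVP//B3LYP-D3(BJ)/def2-SVP in the gas phase. Beside that stands a reaction energy in electronic energy between the separate, relaxed molecules of the two sides at ωB97X-D/def2-SVP//B3LYP-D3(BJ)/def2-SVP in the gas phase that comes to -49.5 kcal/mol. Going from B3LYP-D3(BJ)/def2-SVP to ωB97X-D/def2-SVP//B3LYP-D3(BJ)/def2-SVP, in electronic energy in the gas phase, raises the barrier, counted from the separated molecules, by 2.7 kcal/mol.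

One level remains, and it changes both functional and basis set. What does it give for this saddle point? On those geometries the answer is an 8.5 kcal/mol barrier in electronic energy above the separated molecules at M06-2X/def2-TZVP//B3LYP-D3(BJ)/def2-SVP in the gas phase. With it comes a reaction energy in electronic energy between the separate, relaxed molecules of the two sides at M06-2X/def2-TZVP//B3LYP-D3(BJ)/def2-SVP in the gas phase that comes to -45.5 kcal/mol. Going from B3LYP-D3(BJ)/def2-SVP to M06-2X/def2-TZVP//B3LYP-D3(BJ)/def2-SVP, in electronic energy in the gas phase, raises the barrier, counted from the separated molecules, by 6.5 kcal/mol.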